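Start with what sits on the reacting carbons, because that is all a chemist has to go on before any calculation. The first partner, `[CH2:5]=[CH:6][CH:2]=[CH2:9]`, has nothing on it but hydrogens: C5 and C9 are its methylene ends, and C6 and C2 are its inner carbons. The second partner, `CC(C)C(=O)[CH:4]=[CH2:1]`, is a vinyl ketone. Its C1 is a methylene end with two hydrogens, while its neighbour C4 bears the carbonyl group, and the carbonyl carbon in turn bears an isopropyl group. So the one substituent near the reacting atoms stands on C4.

The whole change, as drawn, is `[CH2:5]=[CH:6][CH:2]=[CH2:9].CC(C)C(=O)[CH:4]=[CH2:1]>>CC(C)C(=O)[C@@H:4]1[CH2:9][CH:2]=[CH:6][CH2:5][CH2:1]1`. Two bonds form, C5-C1 and C9-C4, and a ring of six carbons closes. C6-C2 rises to a double bond. C5-C6, C2-C9 and C1-C4 each drop to a single bond. In the new ring, C4 is joined to C1 and C9, and it keeps the ketone.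

Here the fork is a matter of names, with the same bonds on both branches. The endo path ends in `CC(C)C(=O)[C@@H:4]1[CH2:9][CH:2]=[CH:6][CH2:5][CH2:1]1`, and the exo path ends in `CC(C)C(=O)[C@H:4]1[CH2:9][CH:2]=[CH:6][CH2:5][CH2:1]1`. These are mirror images, and the hand drawn is arbitrary, because each path gives both enantiomers. Each transition state has a ring of six reacting atoms, and each is s-cis: the carbonyl oxygen stands on the same side of its bond to C4 as the double bond C1-C4.

From the structures, one would expect the ketone to be what tells the two paths apart. The forecaster reasoned that the endo path would bring the carbonyl group close to the inner carbons C6 and C2. It thought that an attractive overlap would arise there. The forecaster argued that the exo path would lose that contact. It judged that the isopropyl group would stay clear of the diene and add little cost. The forecaster expected that the endo path would have the lower barrier.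

Here the level is ωB97M-V/def2-TZVP//B3LYP-D3(BJ)/def2-SVP in the gas phase, energies are told in electronic energy and a barrier is measured from the separated molecules, save where something else is named. On the barriers themselves, the blind forecast that the endo path would have the lower barrier does not hold: the barrier in electronic energy above the separated molecules at ωB97M-V/def2-TZVP//B3LYP-D3(BJ)/def2-SVP in the gas phase on the endo path, 15.2 kcal/mol, and that on the exo path, 16.1 kcal/mol, are about the same.

What do the two transition states look like? For the bond-by-bond comparison, charges are IAO charges and bond orders are Wiberg bond orders in the IAO basis, at B3LYP-D3(BJ)/def2-SVP.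

Take the endo path. In the optimised structure, C9-C4 at the endo transition state, 2.53 Å, is longer than C5-C1, 2.07 Å, and C5-C1 is further along than C9-C4 at the endo transition state.

Now the exo path. C5-C1 at the exo transition state, 2.08 Å, is shorter than C9-C4, 2.51 Å, and at the exo transition state, C9-C4 is less advanced than C5-C1.

Where along the reaction do these two structures sit? The transition state is early in both paths. Laid over each other at the reacting carbons, the two paths are about the same in the C5-C1 distance, the C9-C4 distance, the charge on C5, the charge on C9, the charge on C1 and the charge on C4, all at the transition state.

Back to the energies, with the two paths set directly against each other. In the calculation, the barrier in electronic energy above the separated molecules at ωB97M-V/def2-TZVP//B3LYP-D3(BJ)/def2-SVP in the gas phase of the exo path and that of the endo path lie 0.9 kcal/mol apart, which counts as about the same. For anyone who wants one path named, the endo path and the exo path lie too close to name a winner.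

The two products differ in the drawing at C4 alone. For these products, the reaction energy in electronic energy between the separate, relaxed molecules of the two sides at ωB97M-V/def2-TZVP//B3LYP-D3(BJ)/def2-SVP in the gas phase on the endo path, -46.7 kcal/mol, and that on the exo path, -46.7 kcal/mol, are about the same.

The calculation also holds a second pair of barriers, from the method that supplied the geometries: the barrier in electronic energy above the separated molecules at B3LYP-D3(BJ)/def2-SVP in the gas phase on the endo path, 8.4 kcal/mol, and that on the exo path, 9.4 kcal/mol, are about the same.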